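The case is a small one, and the groups at the reacting atoms can be named from the drawing alone. In the ketene `O=[C:3]=[CH:5]Br`, C3 is the central carbon, doubly bonded to its oxygen and to C5, and C5 bears the bromine and one hydrogen. In the aldehyde `CC(C)(C)OC[CH:1]=[O:9]`, O9 is doubly bonded to C1, and C1 bears one hydrogen and the tert-butoxymethyl group. The product `CC(C)(C)OC[C@H:1]1[O:9][C:3](=O)[C@@H:5]1Br` is a four-membered lactone. In it C1 keeps the tert-butoxymethyl group, C5 keeps the bromine and C3 keeps its carbonyl oxygen. Two bonds form: C5-C1 and C3-O9. C5-C3 drops to a single bond, and C1-O9 drops to a single bond.

From these structures the forecaster reasoned that C3 would be strongly electrophilic, since it stands between the carbonyl oxygen and C5. It thought that the bromine on C5 would make C3 more electrophilic still. It reasoned that the tert-butoxymethyl group would be a mild donor (probably a mistake, since the ether oxygen makes the group mildly electron-withdrawing by induction) with no conjugation to the carbonyl. The aldehyde should then behave as an ordinary carbonyl partner, with O9 as the nucleophile. The forecaster concluded that C3-O9 would change before C5-C1, since C5 should become nucleophilic only once O9 had begun to push electron density into the ketene. The forecaster pictured a crossed approach of the two partners, and that approach should cost distortion and add to the barrier. The forecaster reasoned that C5-C1 would form largely beyond the transition state. It concluded that the transition state would be central overall. It expected a distinct second phase in which C5-C1 would close, that is, a path in two stages.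

The calculation can now be followed from the reactant end toward the product end. The level is B3LYP-D3(BJ)/def2-SVP in the gas phase and the energies are given in electronic energy, unless something else is named; a barrier is counted from the complex of the two partners. Bond orders are Wiberg bond orders in the IAO basis.

At the top of the climb there are two contacts to inspect, one between the ketene carbon C5 and the aldehyde carbon C1, the other between C3 and O9. At 31% of the stretch of the path in which the bonds change the electronic energy at B3LYP-D3(BJ)/def2-SVP in the gas phase is 21.5 kcal/mol above the complex of the two partners, with C5-C1 at 2.42 Å (bond order 0.29), C3-O9 at 1.64 Å (0.57). Where on the path does this saddle point stand? The transition state lies at 31% of the stretch of the path in which the bonds change. The blind forecast that the transition state would be central holds: judged by how far the bond changes have come, the transition state is central.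

The climb to this transition state comes out as a 21.5 kcal/mol barrier in electronic energy above the complex of the two partners at B3LYP-D3(BJ)/def2-SVP in the gas phase. Beside it stands a 24.4 kcal/mol barrier in electronic energy above the complex of the two partners at ωB97M-V/def2-TZVP//B3LYP-D3(BJ)/def2-SVP in the gas phase. Set against the first of these values, the blind forecast of 28.0 kcal/mol for the barrier in electronic energy above the complex of the two partners at B3LYP-D3(BJ)/def2-SVP in the gas phase lies 6.5 kcal/mol over the calculated value.

Do the two bonds change together or one after the other? C3-O9 reaches half of its change at 30% of the stretch of the path in which the bonds change. C5-C1 reaches half of its change at 42% of that stretch. The blind forecast that C3-O9 would change before C5-C1 along the path has the numbers leaning its way: they put C3-O9 ahead, though not by enough on every measure for a firm call.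

The same two contacts are worth reading once more on the way down toward the lactone. At 75% of the stretch of the path in which the bonds change the electronic energy at B3LYP-D3(BJ)/def2-SVP in the gas phase is 4.6 kcal/mol above the complex of the two partners, with C5-C1 at 1.78 Å (bond order 0.87), C3-O9 at 1.39 Å (0.95). As for the profile as a whole, the blind forecast that the path would run in two stages does not hold: the path runs in one stage.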